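Notes to self on a blind forecast and how it compares with the calculation. The forecaster could see the drawn structures, the list of bonds that change, and the method and medium. It could see no length, no bond order and no energy.

The structures, so I have them in one place. The reactant is `[H]/N=[CH:1]\[N:9](C)[C:4](=O)[C:3](=O)O`. N9 carries a methyl group, the imine carbon C1 and the carbonyl carbon C4. C4 is bonded to C3, which is the carbon of the carboxylic acid group. The products are `C[N:9]=[C:4]=O` and `[H]/N=[CH:1]\[C:3](=O)O`. Setting the two sides next to each other: C3-C1 forms, C4-C3 breaks, N9-C1 breaks, and N9-C4 rises to a double bond. The reacting atoms C1, N9, C4 and C3 form a ring of four atoms at the transition state.

Now the forecast. The forecaster reasoned that a ring this small would be geometrically awkward for a shift of this kind. It reasoned that C1 would have to bridge N9 and C3 with C4 lying between them, so that overlap should be poor. From that it expected a barrier above what cyclic steps through roomier rings would cost. The forecaster thought that some features would help. It argued that the bond between the two neighbouring carbonyl carbons should be weak to begin with, and that the isocyanate would pull the product side down. It also thought that the lone pair of the imine nitrogen could support positive character at C1. The forecaster judged that this help would only partly offset the cost of the ring, and its barrier guess was pitched accordingly.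

On geometry, the forecaster expected C4-C3 to be clearly stretched at the transition state. It expected the forming C3-C1 contact to be the longer of the two, since it thought that breaking should run further than making in such shifts. The forecaster pictured both bonds as roughly equally changed, so it expected a central transition state.

The saddle point and the energies are the RGD1 data set's: electronic energies at B3LYP-D3/TZVP in the gas phase, each side as the set optimised it, each molecule on its own. The set assigned the saddle point to this reaction with a trained classifier and reports no path followed from it at a DFT level. Bond orders (Wiberg, IAO basis) and IAO charges are ours, at B3LYP-D3(BJ)/def2-SVP on the set's geometries.

Geometry comes before energies. For the forming bond, the optimised saddle point has C3-C1 at 1.81 Å at the transition state. On this distance, the forecast of 2.05 Å for C3-C1 is 0.24 Å longer than the calculated value. The bond between the two carbonyl carbons comes next: the same structure shows C4-C3 at 2.26 Å. The forecast of 1.95 Å for C4-C3 is 0.31 Å shorter than the calculated value. Side by side, for my own reference: C3-C1 at the transition state, 1.81 Å, is shorter than C4-C3, 2.26 Å. The forecaster's guess that C3-C1 would be the longer of the two does not hold. For the third changing bond, the geometry has N9-C1 at 1.62 Å at the transition state.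

Bond orders tell how much of each change is in place at the saddle point. For the two carbon-carbon bonds: C3-C1 has made 59% of its change in bond order, and C4-C3 has made 81% of its change in bond order. At the transition state, C4-C3 is further along than C3-C1. These bonds are less equally changed than the forecaster pictured. For the bond from nitrogen to the imine carbon: N9-C1 has made 39% of its change in bond order at the transition state. Comparing the two breaking bonds directly, the bond order of N9-C1 at the transition state, 0.66, is larger than that of C4-C3, 0.17. The bond that becomes the double bond of the isocyanate appears as N9-C4 with a bond order of 1.54 at the transition state. Averaged, the three forming and breaking bonds have made 60% of their change in bond order on average. As to where the transition state lies between the two sides, the blind forecast that the transition state would be central holds: the saddle point is central.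

Energies to finish. Between the two sides the calculation gives a reaction energy of 9.4 kcal/mol. The way back has a reverse barrier of 69.3 kcal/mol above the separate products. In the forward direction the saddle point stands as a 78.8 kcal/mol barrier above the reactant. For the height of the climb, the blind forecast of 52.0 kcal/mol for the barrier lies 26.8 kcal/mol under the calculated value.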